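Question: for the reaction `COC(=O)C[N+:7](=[CH2:3])[O-:5].CC[C:6]#[CH:1]>>CC[C:6]1=[CH:1][O:5][N:7](CC(=O)OC)[CH2:3]1`, how high is the barrier, and where on the path does the transition state lie?

Answer: at the reactant end stand two separate molecules. In `COC(=O)C[N+:7](=[CH2:3])[O-:5]`, N7 carries a formal positive charge and is joined by a double bond to the methylene carbon C3 and by a single bond to O5, which carries the formal negative charge. The remaining substituent on N7 is a methylene group bearing the methyl ester. In `CC[C:6]#[CH:1]`, a triple bond links C6 and C1: C1 is the terminal carbon with its hydrogen, and C6 bears the ethyl group.

As drawn, from left to right, this step is a 1,3-dipolar cycloaddition of a nitrone to an alkyne.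

Comparing the two sides of the arrow, two bonds must form: C3-C6 joins the methylene carbon to the internal alkyne carbon, and O5-C1 joins the oxygen to the terminal alkyne carbon. C3-N7 drops to a single bond, and C6-C1 drops to a double bond. N7-O5 is drawn single on both sides. The ring in `CC[C:6]1=[CH:1][O:5][N:7](CC(=O)OC)[CH2:3]1` has five atoms, in the sequence C6, C1, O5, N7, C3, and N7 and O5 carry no formal charge there. In this ring C3 is a methylene carbon bonded to N7 and C6, while C1 bears its hydrogen and is bonded to O5. The ethyl group remains on C6 and the ester side chain on N7; the ester group is drawn alike on both sides, and no new bond touches it.

The path itself comes next. What follows is electronic energy at B3LYP-D3(BJ)/def2-SVP in the gas phase, with each barrier counted from the complex of the two partners, wherever nothing else is named. The charges are IAO charges and the bond orders are of Wiberg's kind, in the IAO basis.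

The atoms to watch are the pairs C3, C6 and O5, C1. 25% of the way along the stretch of the path in which the bonds change, the electronic energy at B3LYP-D3(BJ)/def2-SVP in the gas phase lies 12.0 kcal/mol above the complex of the two partners; C3-C6 measures 2.39 Å (bond order 0.17), O5-C1 measures 2.29 Å (0.16).

Where does the transition state lie? The transition state comes at 40% of the stretch of the path in which the bonds change.

How much of the bond change has been made at that point? The two forming bonds have made 31% of their change in bond order at the transition state, on average: by that measure (under 40% early, over 60% late) it is early; where it lies on the way, in per cent of the stretch, is another measure.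

How high is the transition state? The calculation gives a barrier of 14.4 kcal/mol at B3LYP-D3(BJ)/def2-SVP in the gas phase, in electronic energy, above the complex of the two partners. Beside it stands a barrier of 17.7 kcal/mol at ωB97M-V/def2-TZVP//B3LYP-D3(BJ)/def2-SVP in the gas phase, in electronic energy, above the complex of the two partners.

Beyond the transition state, C3-C6 and O5-C1 are again the bonds to read. 97% of the way along the stretch of the path in which the bonds change, the electronic energy at B3LYP-D3(BJ)/def2-SVP in the gas phase lies 32.5 kcal/mol below the complex of the two partners; C3-C6 measures 1.57 Å (bond order 0.95), O5-C1 measures 1.50 Å (0.95).

The path goes on beyond the point at 97% of that stretch: the energy there is still 12.3 kcal/mol above the minimum at the product end of the path. The calculation finds a reaction energy of -44.8 kcal/mol at B3LYP-D3(BJ)/def2-SVP in the gas phase, in electronic energy, between the minima at the two ends of the path.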